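The bonds to be made and broken are named by the atom labels of the reaction `C/[N+:3]([O-:9])=[CH:5]/C1CC1.CC(=O)[C:7]#[CH:4]>>CC(=O)[C:7]1=[CH:4][C@@H:5](C2CC2)[N:3](C)[O:9]1`. As drawn, from left to right, this step is a 1,3-dipolar cycloaddition of a nitrone to an alkyne. Two bonds form, C5-C4 and O9-C7, and none of the drawn bonds is lost outright. The nitrone supplies three reacting atoms in a row: carbon C5, nitrogen N3 and oxygen O9. C5 is joined to N3 by a double bond and N3 to O9 by a single bond, with the formal positive charge on N3 and the formal negative charge on O9. The alkyne supplies the other two reacting atoms, C4 and C7, joined by a triple bond.

In the product, C5-N3 drops to a single bond and C4-C7 drops to a double bond. N3-O9 is drawn as a single bond on both sides of the arrow, and the product bears no formal charges.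

The groups at the reacting atoms are plain from the drawing. C5 bears a hydrogen and a cyclopropyl group, and the three-membered ring of that group is intact in the product. N3 bears a methyl group on both sides of the arrow. C4 is the terminal carbon of the alkyne and bears a hydrogen. C7 bears an acetyl group, whose carbonyl carbon is bonded directly to C7 and whose carbonyl is drawn unchanged in the product.

The drawn connectivity also settles which end of each partner meets which: O9 bonds to C7, the carbon with the acetyl group, and C5 bonds to C4, the carbon with the hydrogen. The product is therefore a five-membered ring, running O9, C7, C4, C5, N3 and back to O9, with its one ring double bond between C7 and C4. The acetyl group stands on C7, next to the ring oxygen O9, and the cyclopropyl group stands on C5, next to the ring nitrogen N3. C5 now bears four different substituents and is drawn as a stereocentre of one configuration. At the saddle point, the reacting atoms form a ring of five atoms.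

A bond's progress is the share made of its change in Wiberg bond order from end to end of the path; the energies, electronic, in the gas phase, at B3LYP-D3(BJ)/def2-SVP, count from the complex of the two partners. The step has a barrier of 14.0 kcal/mol and a reaction energy of -41.1 kcal/mol. The saddle point in numbers: C5-C4 2.05 Å (bond order 0.41) and O9-C7 2.28 Å (bond order 0.24). The 223 steps of its class, computed alike, have a median of 31% for how far the two forming bonds have come at the saddle point, and eight of ten lie between 28% and 33%; here it is 31% on the mean: this step lies inside that span. These steps split at their median reaction energy, -43.3 kcal/mol: the more downhill half has its saddle points at a median of 29%, the other half at 32%: in this class the bonds have come less far at the saddle points of the more downhill steps; this step is of the less downhill half. Its class beside two others computed alike, in the order of their median reaction energies; each gives that median and the median of how far the bonds have come at the saddle points: this step's class, 223 steps: -43.3 kcal/mol, 31%; a 6 pi electrocyclic ring closure, 174 steps: -22.7 kcal/mol, 40%; a cheletropic loss of sulfur dioxide from a 3-sulfolene to a diene, 408 steps: +1.1 kcal/mol, 54%. Eight of ten or more of the steps of this step's class keep within 3 points of its median; allow for as much on a next step of the class; less far the more downhill that next step is. At the more reliable ωB97M-V/def2-TZVP the median reaction energy for the cheletropic loss of sulfur dioxide from a 3-sulfolene to a diene would be about +14 kcal/mol in place of +1.1 kcal/mol.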